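Which bonds change in this step, `COc1ccc([C:9]2=[CH:2][C@@H:6]3O[C@H:8]2[CH:3]=[CH:1]3)cc1>>COc1ccc(-[c:9]2[cH:2][cH:6]o[cH:8]2)cc1.[CH:1]#[CH:3]`, and how should I read its barrier?

Two bonds have to be broken, C6-C1 and C8-C3, and three multiple bonds have to be made between atoms that are already joined: C6-C2, C9-C8 and C3-C1. The step drawn here, read from left to right, is a retro-Diels-Alder loss of an alkyne from a 7-oxanorbornadiene to a furan.

Take the reactant piece by piece. It is a bicycle with two bridgehead carbons, C6 and C8, each bearing one hydrogen. Three bridges link them. One bridge is a single oxygen atom. Another is the two-carbon unit C2 and C9, joined by a double bond, with C2 bonded to C6 and C9 bonded to C8. The remaining bridge is the two-carbon unit C1 and C3, also joined by a double bond, with C1 bonded to C6 and C3 bonded to C8. Every carbon of the bicycle carries one hydrogen, apart from C9, which carries the only substituent, a para-methoxyphenyl group. The bridge of C1 and C3 has no substituent.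

Now read the change. C6-C1 breaks and C8-C3 breaks, and the unit of C1 and C3 leaves the bicycle as the alkyne: C3-C1 rises to a triple bond, and each of these two carbons keeps its one hydrogen. The oxygen stays bonded to C6 and C8. What remains is a furan ring of five atoms: the oxygen, C6, C2, C9 and C8. In that ring C6-C2 rises to a double bond, C9-C8 rises to a double bond, and C2-C9 drops to a single bond. The para-methoxyphenyl group stays on C9, and C2, C6 and C8 each bear one hydrogen.

Both barriers count from the reactant at its lowest located minimum, at B3LYP-D3(BJ)/def2-SVP in the gas phase, with geometries and harmonic frequencies of that level; in this class one molecule passes through the saddle point. Zero-point energy is what a molecule's vibrations keep at absolute zero; a barrier takes in its change from starting point to saddle point. In electronic energy 37.4 kcal/mol, with zero-point energy 34.1 kcal/mol: this reaction's correction comes to -3.3 kcal/mol. In the 196 reactions counted for this class the median correction is -2.9 kcal/mol, four in five from -3.4 kcal/mol to -2.3 kcal/mol. What to try on a further reaction of the class: take off 2.9 kcal/mol, allow a margin of 0.6 kcal/mol; at least four cases in five stayed inside that. What the median correction gives here, 34.5 kcal/mol, misses the computed 34.1 kcal/mol by 0.4 kcal/mol: inside the margin.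

How often such an estimate holds was counted on some computed cases of the class; for further cases it may hold less often.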